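The question is how far along its path the saddle point of the step `COc1cccc([C:6]2=[C:5](C)[CH2:4][S:7](=O)(=O)[CH2:3]2)c1>>COc1cccc([C:6]([C:5](C)=[CH2:4])=[CH2:3])c1.O=[S:7]=O` lies, how that goes with the reaction energy, and whether this step goes with its class.

C4-S7 and C3-S7 have to be broken, and the bonds C4-C5, C6-C3 and C5-C6 have to change their order. The step drawn here, read from left to right, is a cheletropic loss of sulfur dioxide from a 3-sulfolene to a diene.

The reactant `COc1cccc([C:6]2=[C:5](C)[CH2:4][S:7](=O)(=O)[CH2:3]2)c1` holds a five-membered ring made of S7, C3, C6, C5 and C4. S7 is the sulfur atom of this ring; it carries two oxygen atoms as a sulfone group and is bonded to the ring carbons C3 and C4. C3 and C4 are methylene carbons, each with two hydrogen atoms. The ring double bond, as drawn, lies between C5 and C6, and neither of these two carbons is bonded to S7.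

The substituents stand on those two doubly bonded carbons. C6 is joined to C3 and bears an aryl ring: a phenyl ring with a methoxy group in the meta position to the carbon attached to C6. C5 is joined to C4 and bears a methyl group. The ring as drawn is therefore unsymmetrical: C3 has the aryl-bearing carbon beside it, and C4 has the methyl-bearing carbon beside it. The methylene carbons themselves carry no substituent.

In the step, C4-S7 breaks and C3-S7 breaks, so S7 leaves the ring with its two oxygen atoms as sulfur dioxide, `O=S=O`. One reactant thus gives two molecules. C4-C5 rises to a double bond, C6-C3 rises to a double bond, and C5-C6 drops to a single bond. What remains of the ring is the open-chain diene `[CH2:4]=[C:5](C)[C:6](=[CH2:3])c1cccc(OC)c1`, a chain of four carbons running C3, C6, C5, C4. C3 and C4 are its two methylene ends, the aryl ring stays on C6, and the methyl group stays on C5. The methoxy group and the aryl ring hold none of the labelled atoms apart from their attachment to C6, and none of their bonds stands among those that change.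

Energies are electronic, at B3LYP-D3(BJ)/def2-SVP in the gas phase, counted from the minimum at the reactant end of the path; how far a bond has come means the share made of its change in Wiberg bond order between the path's two ends. 19.7 kcal/mol up to the saddle point, +0.6 kcal/mol from end to end of the path. At the saddle point C4-S7 measures 2.16 Å (bond order 0.44) and C3-S7 measures 2.42 Å (bond order 0.30). 54%: so far, on the mean, the two breaking bonds have come at the saddle point; over 408 steps of the class, computed alike, the median is 54%, and the middle eight tenths run from 50% to 58%: this step lies inside that span. Up to a reaction energy of +1.1 kcal/mol, their median, these steps make up the half with the lower reaction energies, with saddle points at a median of 54%; the other half at 55%: within a point of each other: in this class the two halves do not part; this step is of the half with the lower reaction energies. Its class beside two others computed alike, in the order of their median reaction energies; each gives that median and the median of how far the bonds have come at the saddle points: 149 steps of the kind a 1,3-dipolar cycloaddition of a nitrile imine to an alkyne: -107.9 kcal/mol, 15%; 94 steps of the kind a six-electron ring closure of a dienylketene to a cyclohexa-2,4-dienone: -28.2 kcal/mol, 28%; this step's own class, 408 steps: +1.1 kcal/mol, 54%. In this step's class the bonds have come within 4 points of the class's median in eight of ten or more of the steps: so much to allow for on a next step of the class. Oxidised sulfur needs a larger basis than def2-SVP. With the geometries unchanged, a better level, ωB97M-V/def2-TZVP, gives this step a barrier of 34.4 kcal/mol. For steps of this kind ωB97M-V/def2-TZVP puts the reaction energy about 13 kcal/mol higher than B3LYP-D3(BJ)/def2-SVP does, which would make it about +14 kcal/mol for this step. At ωB97M-V/def2-TZVP the median reaction energy for this step's class would be about +14 kcal/mol in place of +1.1 kcal/mol.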